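Exam question: trace the following reaction along its path, from the two reactants to the ring, and give the height of its barrier: `C/[N+:6]([CH2-:3])=[CH:9]/[C:1](C)=O.N#CC[C:7]#[CH:8]>>C[N:6]1[CH2:3][CH:8]=[C:7](CC#N)[C@H:9]1[C:1](C)=O`.

The first reactant is `[CH2-:3]/[N+:6](C)=[CH:9]\[C:1](C)=O`. Its nitrogen N6 carries a methyl group and the formal positive charge. One neighbour of N6 is C3, a methylene end with the formal negative charge. The other neighbour is C9, a carbon with one hydrogen and an acetyl group, whose carbonyl carbon is C1. The second reactant is `[CH:8]#[C:7]CC#N`, a terminal alkyne. Its carbon C8 bears one hydrogen, and its carbon C7 bears a cyanomethyl group.

On the right of the arrow, C9 is bonded to C7 and C3 is bonded to C8. Two bonds form, C9-C7 and C3-C8. C7-C8 is drawn as a triple bond on the left and as a double bond on the right, and N6-C9 goes from a double bond to a single bond. The acetyl group stays on C9, the cyanomethyl group stays on C7 and the methyl group stays on N6. The product as drawn holds a five-membered ring with one nitrogen in it, and it carries no formal charges.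

As drawn, from left to right, this step is a 1,3-dipolar cycloaddition of an azomethine ylide to an alkyne.

Two conventions apply from here on. The charges are IAO charges and the bond orders are of Wiberg's kind, in the IAO basis. Unless something else is named, barriers are counted from the complex of the two partners and given in electronic energy, in the gas phase, at B3LYP-D3(BJ)/def2-SVP. Along the path the bonds change in one stage.

The atoms to watch are the pairs C9 and C7, and C3 and C8. 2% into the stretch of the path in which the bonds change, the electronic energy at B3LYP-D3(BJ)/def2-SVP in the gas phase stands at 4.3 kcal/mol above the complex of the two partners; C9-C7 is 2.85 Å long (bond order 0.05), C3-C8 is 2.69 Å long (0.07).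

Where does the transition state lie? The transition state lies at 30% of the stretch of the path in which the bonds change.

How high does it stand? The climb to it comes out as a barrier that comes to 8.7 kcal/mol in electronic energy above the complex of the two partners at B3LYP-D3(BJ)/def2-SVP in the gas phase. Beside it stands a barrier that comes to 10.2 kcal/mol in electronic energy above the complex of the two partners at ωB97M-V/def2-TZVP//B3LYP-D3(BJ)/def2-SVP in the gas phase.

How far have the bond changes come at the transition state? Judged by how far the bond changes have come at the transition state, 23% on average (under 40% early, over 60% late), the transition state is early; the per cent of the stretch says where it lies on the way, which is another measure.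

The same pairs of atoms are now looked at once more, as C9-C7 and C3-C8, the two new bonds of the ring. 99% into the stretch of the path in which the bonds change, the electronic energy at B3LYP-D3(BJ)/def2-SVP in the gas phase stands at 49.8 kcal/mol below the complex of the two partners; C9-C7 is 1.61 Å long (bond order 0.91), C3-C8 is 1.54 Å long (0.99). The point at 99% of that stretch is not the path's end: its energy stands 12.8 kcal/mol above the minimum at the product end of the path. The step has a reaction energy of -62.6 kcal/mol in electronic energy between the minima at the two ends of the path at B3LYP-D3(BJ)/def2-SVP in the gas phase.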